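The bonds to be made and broken stand in the drawn step `O=[C:9]1[CH2:5][C@:6](c2ccccc2)(c2ccc(F)cc2)[O:7]1>>O=[C:9]=[CH2:5].Fc1ccc([C:6](c2ccccc2)=[O:7])cc1`: C5-C6 and O7-C9 break, and every bond of the products joins atoms that are already bonded in the reactant. The step drawn here, read from left to right, is a [2+2] cycloreversion of a beta-lactone to a ketene and a carbonyl compound. The reactant `O=C1C[C@](c2ccccc2)(c2ccc(F)cc2)O1` contains a four-membered ring of three carbons and one oxygen. In the labelled form `O=[C:9]1[CH2:5][C@:6](c2ccccc2)(c2ccc(F)cc2)[O:7]1`, C9 is the carbonyl carbon of the lactone, O7 is the ring oxygen, C5 is a methylene carbon and C6 is a quaternary carbon carrying a phenyl group and a para-fluorophenyl group. C6 is drawn with a defined configuration. The two bonds that break are opposite edges of the ring, C5-C6 between the methylene carbon and the diaryl carbon, O7-C9 between the ring oxygen and the carbonyl carbon. C5-C9 rises to a double bond, which gives the ketene `C=C=O`, labelled `O=[C:9]=[CH2:5]`, with two double bonds at C9. C6-O7 rises to a double bond, which gives the diaryl ketone `O=C(c1ccccc1)c1ccc(F)cc1`, labelled `Fc1ccc([C:6](c2ccccc2)=[O:7])cc1`, a benzophenone with one fluorine in the para position of one ring. The two oxygens of the reactant end in different products: the carbonyl oxygen on C9 in the ketene, O7 in the ketone. C6 has three neighbours on the product side, so the stereocentre drawn in the reactant is gone.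

The level is B3LYP-D3(BJ)/def2-SVP in the gas phase, for geometries and harmonic frequencies too; both reaction energies are taken between the separate, relaxed molecules of the two sides, the reactant side's energy being taken off the product side's; the class is one in which one molecule becomes two. For this step the calculation gives a reaction energy of 23.2 kcal/mol in electronic energy and of 18.8 kcal/mol with zero-point energy: its correction is -4.4 kcal/mol. Every vibration keeps some energy even at absolute zero, its zero-point energy; one molecule ends as two, so some vibrations have turned into free motion, and the product side holds less zero-point energy. Leaving the class aside and counting all 8,144 computed steps in which one molecule becomes two, none larger than 24 non-hydrogen atoms, the median of the corrections is -3.8 kcal/mol and four in five fall between -5.0 kcal/mol and -2.4 kcal/mol; for a step whose class is not counted, that gives: electronic reaction energy less 3.8 kcal/mol, margin 1.4 kcal/mol. -5.1 kcal/mol is the median correction of 167 counted steps of this one class; four in five of them lie from -5.8 kcal/mol to -4.6 kcal/mol; the step told here stands over that range. For a further step of the class: take 5.1 kcal/mol off its electronic reaction energy to obtain the one with zero-point energy; margin 0.7 kcal/mol (how far that range reaches from its median); a margin here is on the correction alone, not on the reaction energy's own accuracy. Worked on this step, the rule by the count of molecules gives 19.4 kcal/mol; computed: 18.8 kcal/mol; 0.6 kcal/mol apart, inside the count's margin of 1.4 kcal/mol. The class's rule, worked likewise: 23.2 kcal/mol less 5.1 kcal/mol gives 18.1 kcal/mol, 0.7 kcal/mol from the computed 18.8 kcal/mol, inside the class's margin of 0.7 kcal/mol; here the coarser rule comes nearer; a step beyond the end of the class's range that lies nearer the median can still lie inside the class's margin, which is that range's longer side.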